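I start with what is drawn. The dipole is `[O-:9][N+:4]#[C:1]Br`: bromine sits on C1, then comes N4, then O9 with its negative formal charge. The alkene is `CC(=O)/[CH:7]=[CH:8]/C(F)(F)F`: C7 carries the acetyl group and C8 carries the trifluoromethyl group. The product is `CC(=O)[C@@H:7]1[O:9][N:4]=[C:1](Br)[C@H:8]1C(F)(F)F`. I commit to the bond list. C1-C8 forms. O9-C7 forms. C8-C7 drops to a single bond, and C1-N4 drops from a triple to a double bond. The reacting atoms close a ring of five at the saddle point, and there the acetyl carbonyl group is s-cis to the reacting C8-C7 double bond.

How high is the climb? The forecaster reasoned that both groups on the alkene pull electron density away and let the carbon end of the dipole engage it. It reasoned that bromine makes the dipole somewhat electrophilic, so that the pairing should not be strongly polarized either way. The barrier should then sit in the ordinary range for such additions. The forecaster thought that two substituents on the alkene would add some cost. For the reaction energy, the forecaster argued that two pi bonds would be traded for two sigma bonds. It expected the alkene to give up little conjugation.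

Now the energies, and one convention before them: what follows is electronic energy at ωB97M-V/def2-TZVP on geometries from B3LYP-D3(BJ)/def2-SVP in the gas phase wherever nothing else is named, with each barrier counted from the separated molecules. For this saddle point I get a barrier in electronic energy above the separated molecules at ωB97M-V/def2-TZVP//B3LYP-D3(BJ)/def2-SVP in the gas phase that comes to 6.2 kcal/mol. On the height: the blind forecast of 13.0 kcal/mol for the barrier in electronic energy above the separated molecules at ωB97M-V/def2-TZVP//B3LYP-D3(BJ)/def2-SVP in the gas phase lies 6.8 kcal/mol over the calculated value. The product side comes with a -56.5 kcal/mol reaction energy in electronic energy between the separate, relaxed molecules of the two sides at ωB97M-V/def2-TZVP//B3LYP-D3(BJ)/def2-SVP in the gas phase. The blind forecast of -41.0 kcal/mol for the reaction energy in electronic energy between the separate, relaxed molecules of the two sides at ωB97M-V/def2-TZVP//B3LYP-D3(BJ)/def2-SVP in the gas phase lies 15.5 kcal/mol over the calculated value.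

Next, the starting point. The two partners form a complex, and from there the calculation finds a barrier in electronic energy above the complex of the two partners at ωB97M-V/def2-TZVP//B3LYP-D3(BJ)/def2-SVP in the gas phase that comes to 12.9 kcal/mol. At the geometry's own level, counted from the complex of the two partners the barrier in electronic energy at B3LYP-D3(BJ)/def2-SVP in the gas phase is 8.3 kcal/mol higher than counted from the separated molecules. One caution: in a basis of this size each partner borrows the other's basis functions once the two are close, which lowers the complex and the transition state by a few kcal/mol against the separated molecules (basis-set superposition).

Then the level. I freeze the geometries: keeping the structures of the saddle point and of the minima on both sides as B3LYP-D3(BJ)/def2-SVP gave them, the barrier in electronic energy above the separated molecules in the gas phase is 1.1 kcal/mol at B3LYP-D3(BJ)/def2-SVP, -1.0 kcal/mol at B3LYP-D3(BJ)/6-31G(d), 4.4 kcal/mol at B3LYP-D3(BJ)/def2-TZVP, 5.9 kcal/mol at ωB97X-D/def2-SVP and 6.2 kcal/mol at ωB97M-V/def2-TZVP.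

Solvent comes at the end. In the acetonitrile model, going from the gas phase to the SMD (solvation model based on density) continuum model of acetonitrile at B3LYP-D3(BJ)/def2-SVP, in electronic energy, raises the barrier, counted from the separated molecules, by 1.9 kcal/mol. In the toluene model, going from the gas phase to the SMD (solvation model based on density) continuum model of toluene at B3LYP-D3(BJ)/def2-SVP, in electronic energy, raises the barrier, counted from the separated molecules, by 1.5 kcal/mol.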